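The bonds to be made and broken are read from the labels of `COC(OC)[C@H](C)[c:6]1[n:2][s:7][c:1](=O)[o:8]1>>COC(OC)[C@H](C)[C:6]#[N+:2][S-:7].O=[C:1]=[O:8]`: C6-O8 and S7-C1 break, and no bond forms between atoms that were unbonded. The reactant `COC(OC)[C@H](C)[c:6]1[n:2][s:7][c:1](=O)[o:8]1` has a five-membered ring, with its atoms in the sequence C6, N2, S7, C1, O8 and back to C6. C1 lies between S7 and O8 and carries the exocyclic carbonyl oxygen. C6 lies between N2 and O8 and carries the side chain, a stereogenic carbon with one hydrogen, one methyl group and one dimethoxymethyl group. C6-O8 and S7-C1 share no atom: O8 and C1 are directly bonded, whereas N2 stands between C6 and S7. Cutting these two ring bonds divides the ring into two fragments. One fragment holds C1, O8 and the carbonyl oxygen. C1-O8 rises to a double bond, C1 then has two double bonds to oxygen, and this fragment is carbon dioxide, `O=C=O`. The other fragment holds C6, N2 and S7 as an open chain, `COC(OC)[C@H](C)[C:6]#[N+:2][S-:7]`, a nitrile sulfide. In this chain C6-N2 rises to a triple bond. The nitrogen-sulfur bond stays intact, and the side chain stays on C6 with its stereocentre as drawn. The drawn chain bears formal charges, plus on N2 and minus on S7, and the drawn reactant and carbon dioxide bear none. What remains to ask is how high the saddle point between these structures stands.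

Each number in a solvent rests on single points at the gas-phase geometries, in electronic energy at B3LYP-D3(BJ)/def2-SVP, and is set against the gas phase; the barrier is counted from the minimum at the reactant end of the path; up to 0.5 kcal/mol counts as about the same. For this cleavage of the ring, the calculation finds a barrier of 31.0 kcal/mol in the gas phase. The conductor-like model lowers the barrier by 0.8 kcal/mol in acetonitrile and lowers it by 0.5 kcal/mol in toluene: the second counts as about the same as in the gas phase. SMD lowers the barrier by 1.1 kcal/mol in acetonitrile and lowers it by 0.8 kcal/mol in toluene. For each solvent the two continuum models, the conductor-like one and SMD, give barriers within 0.5 kcal/mol of each other. By charge is meant the IAO charge. The labelled atoms are the ring atoms C6, N2, S7, C1 and O8 as drawn; at them C6-O8 and S7-C1 break, while C6-N2 and C1-O8 gain bond order. Signs aside, the labelled atoms bear 0.19 e less charge at the transition state than at the reactant end of the path. Take 100 steps computed alike whose labelled atoms bear over 0.10 e less charge, signs aside, at the transition state: acetonitrile in the conductor-like model lowers the barrier in 31 of them, leaves it about the same in 36 and raises it in 33; this step is among the 31 with the lower barrier; in SMD acetonitrile lowers this step's barrier.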